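Which bonds have to be made and broken in `C[c:5]1[n:3][cH:6][cH:4][n:2][n:7]1.C[Se][CH:8]=[CH2:10]>>C[Se][C@@H:8]1[C@H:4]2[CH:6]=[N:3][C@:5](C)([N:7]=[N:2]2)[CH2:10]1`? Two bonds form, C5-C10 and C4-C8, and no bond breaks outright: every other change is a change of bond order.

Start with the triazine `C[c:5]1[n:3][cH:6][cH:4][n:2][n:7]1`. Going round its ring of six atoms, you pass C5, N3, C6, C4, N2 and N7. C5 bears the methyl group, while C4 and C6 each bear a hydrogen. Where does the partner attach? At C5 and C4, the two ring carbons that stand opposite each other across the ring.

Now look at the partner, methyl vinyl selenide, `[CH2:10]=[CH:8][Se]C`. Its selenium carries a methyl group and C8, and C8 is double-bonded to the methylene end, C10. Which end goes where? The drawn product tells you: C10 ends up on C5, the carbon with the methyl group, and C8, with its selenium, ends up on C4, the neighbour of N2.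

What happens to the bonds already there? C10-C8 drops to a single bond. At C5, C5-N7 drops to a single bond and C5-N3 drops to a single bond. At C4, N2-C4 drops to a single bond and C6-C4 drops to a single bond. Between those atoms, N7-N2 rises to a double bond and N3-C6 rises to a double bond.

What do you get? Read the product `C[Se][C@H:8]1[CH2:10][C@:5]2(C)[N:3]=[CH:6][C@H:4]1[N:2]=[N:7]2` from its two bridgeheads, C4 and C5. Three bridges of two atoms each join them: N2 and N7, C6 and N3, C8 and C10. The methyl group stays on C5, and the methylselanyl group stays on C8. How high is the barrier on the way to this bicycle?

Each number in a solvent rests on single points at the gas-phase geometries, in electronic energy at B3LYP-D3(BJ)/def2-SVP, and is set against the gas phase; the barrier is counted from the complex of the two partners; up to 0.5 kcal/mol counts as about the same.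

For this step the calculation finds a barrier of 25.5 kcal/mol in the gas phase.

In the conductor-like model acetonitrile lowers the barrier by 1.3 kcal/mol and toluene lowers it by 0.7 kcal/mol.

In SMD acetonitrile lowers the barrier by 1.1 kcal/mol and toluene leaves it unchanged to the tenth of a kcal/mol: the second counts as about the same as in the gas phase.

For toluene SMD leaves the barrier 0.7 kcal/mol above the conductor-like model's, the larger of the two gaps between the models.

By charge is meant the IAO charge.

The labelled atoms are the six ring atoms of the triazine, C5, N3, C6, C4, N2 and N7, and the two alkene carbons, C8 and C10; at them C5-C10 and C4-C8 form, C10-C8, C5-N7, C5-N3, N2-C4 and C6-C4 drop to single bonds, and N7-N2 and N3-C6 rise to double bonds.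

The labelled atoms bear about as much charge, whatever its sign, at the transition state as at the reactant end of the path.

Take 100 steps computed alike whose labelled atoms bear about as much charge, signs aside, at the transition state: acetonitrile in the conductor-like model lowers the barrier in 54 of them, leaves it about the same in 33 and raises it in 13; this step is among the 54 with the lower barrier; in SMD acetonitrile lowers this step's barrier.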